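`CC(C)(C)O[C@@H:1]1[C:9](C)=[CH:5][O:7]1`

What happens to the barrier of this ring opening when the tert-butoxy group on C1 is replaced by a 3-furyl group?

Let us begin with what the drawings show. The two reactants are `C[C:9]1=[CH:5][O:7][C@@H:1]1OC(C)(C)C` and `C[C:9]1=[CH:5][O:7][C@@H:1]1c1ccoc1`. Each has a four-membered ring with one oxygen in it, and the two differ in a single group on that ring. The methyl group stands on C9, and the group that varies stands on C1, next to it. In one member an oxygen of the tert-butoxy group is bonded to C1, and in the other a ring carbon of the 3-furyl group. C1 also holds the bond that breaks, O7-C1. As the ring opens, O7-C5 rises to a double bond, C9-C1 rises to a double bond, and C5-C9 drops to a single bond. The products are `C/C(C=O)=C\OC(C)(C)C` and `C/C(C=O)=C\c1ccoc1`. The change therefore sits directly on an atom of the breaking bond.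

What could one foresee from this alone? The forecaster reasoned that electron density would drift toward O7 as that bond stretched, leaving C1 with partial positive character. It reasoned that a group able to donate into C1 should help the opening. The forecaster judged the lone pair of the tert-butoxy oxygen to be a strong donor directly on the reacting carbon. The 3-furyl ring should donate through its pi system, but that donation would be weaker, and the ring would have to twist to help. The forecaster thought the tert-butoxy reactant would be somewhat stabilised at C1, and that this would give back part of the advantage. The tert-butoxy member should therefore have the lower barrier, by a moderate margin.

Energies are given in electronic energy at ωB97M-V/def2-TZVP//B3LYP-D3(BJ)/def2-SVP in the gas phase, unless something else is named, and a barrier is counted from the reactant at its lowest located minimum. The blind forecast that the tert-butoxy member would have the lower barrier holds: the barrier in electronic energy above the reactant at its lowest located minimum at ωB97M-V/def2-TZVP//B3LYP-D3(BJ)/def2-SVP in the gas phase for the tert-butoxy member, 14.2 kcal/mol, is lower than that for the 3-furyl member, 23.3 kcal/mol. As for the size of the gap, the blind forecast of 3.0 kcal/mol for the gap by which the tert-butoxy member would lie below the other, both barriers taken in electronic energy above the reactant at its lowest located minimum at ωB97M-V/def2-TZVP//B3LYP-D3(BJ)/def2-SVP in the gas phase, came out 6.1 kcal/mol too small. Going from one member to the other, the barrier in electronic energy above the reactant at its lowest located minimum at ωB97M-V/def2-TZVP//B3LYP-D3(BJ)/def2-SVP in the gas phase of the 3-furyl member lies 9.1 kcal/mol above that of the tert-butoxy member.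

Now let us look at the transition states of the two members. Bond orders are Wiberg bond orders in the IAO basis and charges are IAO charges, at B3LYP-D3(BJ)/def2-SVP. The transition state is central in both members.

Where does the step end? The reaction energy in electronic energy between the separate, relaxed molecules of the two sides at ωB97M-V/def2-TZVP//B3LYP-D3(BJ)/def2-SVP in the gas phase for the tert-butoxy member, -27.3 kcal/mol, is higher than that for the 3-furyl member, -28.7 kcal/mol.

Back at the transition states, the two ends of the breaking bond come next. At C1, the atom that carries the change, the charge on C1 at the transition state of the 3-furyl member, 0.06 e, is more negative than that at the transition state of the tert-butoxy member, 0.26 e. At O7, the other end of that bond, the charge on O7 at the transition state of the 3-furyl member, -0.44 e, is more positive than that at the transition state of the tert-butoxy member, -0.49 e.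

Does the charge on O7 at the transition state go along with the barrier?

In this pair the lower barrier in electronic energy above the reactant at its lowest located minimum at ωB97M-V/def2-TZVP//B3LYP-D3(BJ)/def2-SVP in the gas phase goes with the more negative charge on O7 at the transition state.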